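Start with the groups on the drawn structures: in `COC(=O)[C:7](S(C)(=O)=O)=[N+:2]=[N-:5].N#CC[C:1]#[CH:9]>>COC(=O)[C@@:7]1(S(C)(=O)=O)[N:2]=[N:5][C:1](CC#N)=[CH:9]1`, C7 carries a methyl ester and a methylsulfonyl group, and C1 carries a cyanomethyl group. As drawn, from left to right, this step is a 1,3-dipolar cycloaddition of a diazo compound to an alkyne.

The left-hand molecule has no hydrogen on C7. The three neighbours of C7 are the ester carbon, the sulfur of the sulfonyl group and N2. N2 bears the formal plus charge and has a double bond to C7 and another to N5. N5 ends the chain and bears the formal minus charge. The right-hand molecule is a terminal alkyne of four carbons, counting the nitrile carbon. C9 is the alkyne end and bears one hydrogen. C1 is the inner alkyne carbon, and a methylene group links it to the cyano group.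

Two bonds form. C7-C9 is a new bond, and it joins the diazo carbon to the hydrogen-bearing alkyne end. N5-C1 is a new bond, and it joins the end nitrogen to the alkyne carbon with the cyanomethyl group. C7-N2 drops to a single bond. C9-C1 drops to a double bond. Between N2 and N5 the drawing shows a double bond on both sides of the arrow. The ester, the sulfonyl group and the cyano group have no bond that changes as drawn, and no atom is lost.

The product has a new five-membered ring. C7 is now a stereocentre bearing the ester, the sulfonyl group, N2 and C9, and it is drawn as one configuration. C9 bears its hydrogen, C1 bears its cyanomethyl group, and N2 and N5 carry no formal charge.

Both barriers count from the separated molecules, at B3LYP-D3(BJ)/def2-SVP, with geometries and harmonic frequencies of that level, as ideal gases at 298.15 K and 1 atm each; in this class two molecules meet at the saddle point. Added here are the changes in zero-point energy and thermal enthalpy and the entropy term, which is minus the temperature times the change in entropy. The barrier goes from 14.3 kcal/mol in electronic energy to 27.2 kcal/mol in free energy: by +12.9 kcal/mol. The entropy term alone comes to +12.6 kcal/mol: at the saddle point two molecules move as one unit, and free motion has turned into vibration. 227 reactions counted for the class: a median correction of +12.8 kcal/mol, four in five between +11.6 kcal/mol and +14.4 kcal/mol; here it lies inside that range. What to try on a further reaction of the class: add 12.8 kcal/mol, allow a margin of 1.6 kcal/mol; at least four cases in five stayed inside that. For this reaction the sum is 27.1 kcal/mol, the computed barrier 27.2 kcal/mol: a gap of 0.1 kcal/mol, inside the margin.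

How often such an estimate holds was counted on some computed cases of the class; for further cases it may hold less often.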